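`C[C:9](C)=[S+:5][O-:3].CC[C:4](C(=O)OC)=[CH2:1]>>CC[C@:4]1(C(=O)OC)[O:3][S:5][C:9](C)(C)[CH2:1]1`

`C[C:9](C)=[S+:5][O-:3].COC[C:4](C(=O)OC)=[CH2:1]>>COC[C@@:4]1(C(=O)OC)[O:3][S:5][C:9](C)(C)[CH2:1]1`

Read from left to right, both reactions drawn here are of one class: each is a 1,3-dipolar cycloaddition of a sulfine (a thiocarbonyl oxide) to an alkene.

Both reactions use the same sulfine and the same reacting atoms. The sulfine is a three-atom dipole: C9 carries two methyl groups and is double-bonded to S5, and S5 is bonded to O3, with a formal positive charge on S5 and a formal negative charge on O3. In each alkene a methylene end, C1, is double-bonded to C4, and C4 also carries a methoxycarbonyl group. Two bonds form in both reactions: C9-C1 joins one end of the dipole to the methylene end, and O3-C4 joins the other end to the substituted alkene carbon. C9-S5 drops to a single bond and C1-C4 drops to a single bond; no bond is drawn as broken. The one group that is changed stands on C4, an atom that gains a bond: the ethyl member has an ethyl group there, the methoxymethyl member a methoxymethyl group. Each group is joined to C4 through a methylene carbon, which bears a methyl group in the ethyl member and a methoxy group in the methoxymethyl member. Each product is a ring of five atoms, running C4, O3, S5, C9, C1, with the two methyl groups on C9 and the methoxycarbonyl group and the changed group on C4.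

The zero of both barriers is the separated molecules; no structure is optimised anew for either level: the geometries are those of B3LYP-D3(BJ)/def2-SVP; every barrier below is an electronic energy in the gas phase; no lower barrier is named where the two lie within 1.0 kcal/mol.

The ethyl member comes to a barrier of 18.1 kcal/mol at B3LYP/def2-SVP, the methoxymethyl member to one of 19.2 kcal/mol; the gap is 1.1 kcal/mol, and the lower barrier is the ethyl member's.

The ethyl member's barrier stands at 7.1 kcal/mol and the methoxymethyl member's at 7.2 kcal/mol at B3LYP-D3(BJ)/def2-SVP; the gap, 0.1 kcal/mol, is too close to call.

With the change of level the ethyl member's barrier moves by -11.0 kcal/mol and the methoxymethyl member's by -12.0 kcal/mol; the methoxymethyl member's barrier less the ethyl member's makes a gap of +1.1 kcal/mol before the change and of +0.1 kcal/mol after, a move of 1.0 kcal/mol.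

Taking the counted pairs of the class together, 436 pairs of 356 reactions, the same change of level moves a barrier by 10.2 kcal/mol in the median and a pair's gap by 0.6 kcal/mol, sizes without sign; eight of ten gaps move by 1.1 kcal/mol or less; of the 280 pairs whose gap is called at B3LYP/def2-SVP, the order at B3LYP-D3(BJ)/def2-SVP is the same in 250, the reverse in none and too close to call in 30; the count takes in this pair too.

With a further pair of the class in view, the gap at B3LYP/def2-SVP carries over to B3LYP-D3(BJ)/def2-SVP as it is, within 1.1 kcal/mol in eight cases of ten; against a gap's 0.6 kcal/mol, a barrier's own median move is 10.2 kcal/mol: twice as much or more; the 1.1 kcal/mol comes from the spread of the gaps' moves and says nothing of the error of either level.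

Worked on this pair: a move of 1.0 kcal/mol, within the allowance of 1.1 kcal/mol; and the order that is called at B3LYP/def2-SVP cannot be called at B3LYP-D3(BJ)/def2-SVP.

How often such an estimate holds was counted on some computed cases of the class; for further cases it may hold less often.

Each member's transition state is the exo one; the endo paths are not compared here. The def2-SVP basis is too small for the bonds of oxidised sulfur. Outside that comparison, on the same geometries, the more reliable ωB97M-V/def2-TZVP gives barriers of 18.5 kcal/mol for the ethyl member and 18.5 kcal/mol for the methoxymethyl member.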